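What bonds change in the step drawn here, and what barrier does it carry? On the left of `O=[c:9]1[o:7][c:2](-c2cccc(Oc3ccccc3)c2)[n:8][s:1]1>>O=[C:9]=[O:7].c1ccc(Oc2cccc([C:2]#[N+:8][S-:1])c2)cc1`, the ring carbon C2 carries an aryl group, a phenyl ring with a phenoxy group meta to the point of attachment, and the ring carbon C9 carries a carbonyl oxygen. As drawn, from left to right, this step is a loss of carbon dioxide from a 1,3,4-oxathiazol-2-one to a nitrile sulfide. The reactant is one neutral molecule with a five-membered ring, closed through S1, C9, O7, C2 and N8. In that ring, C9 stands between S1 and O7, C2 between O7 and N8, and S1 between N8 and C9. C2 and N8 share a double bond. Each ring carbon has three neighbours: C9 has S1, O7 and the carbonyl oxygen, and C2 has O7, N8 and the aryl group. The phenoxy group links a second benzene ring through an ether oxygen, and this part of the molecule is drawn alike on both sides of the reaction. Two bonds break in this step: C2-O7 and S1-C9. The ring opens at these two places, and the reactant comes apart into two molecules. One is carbon dioxide, `O=[C:9]=[O:7]`, made of C9, O7 and the former carbonyl oxygen; here C9-O7 rises to a double bond, and C9 bears two double-bonded oxygens. The other is the nitrile sulfide `[S-:1][N+:8]#[C:2]c1cccc(Oc2ccccc2)c1`, an open chain of aryl group, C2, N8 and S1. In it C2-N8 is a triple bond, C2 keeps the aryl group, N8 bears a formal positive charge and S1 a formal negative charge. The geometries come from B3LYP-D3(BJ)/def2-SVP; the barriers, electronic energies in the gas phase, count from the reactant at its lowest located minimum. Between B3LYP/def2-SVP and B3LYP-D3(BJ)/def2-SVP this step's barrier moves by -0.4 kcal/mol: from 33.9 kcal/mol to 33.5 kcal/mol. Eight of ten of the 97 steps of its class computed alike show a move between -0.4 kcal/mol and -0.1 kcal/mol, with a median of -0.2 kcal/mol: this step lies at the lower edge of that span. Between B3LYP/def2-SVP and B3LYP-D3(BJ)/def2-SVP the class's median move is small, -0.2 kcal/mol: on a next step of this class computed alike it is the allowance that counts: 0.2 kcal/mol around the barrier at B3LYP/def2-SVP with the median added, as in eight of ten or more of these steps. Held against this step: the sum, 33.7 kcal/mol, lies 0.2 kcal/mol from the barrier at B3LYP-D3(BJ)/def2-SVP, 33.5 kcal/mol: inside the allowance. On the same geometries the more reliable ωB97M-V/def2-TZVP gives this step a barrier of 41.1 kcal/mol.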